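`C[C:3]1=[CH:2][CH2:5][CH2:8][CH2:7][NH:4]1`

Six atoms carry everything that happens here, and they are the six atoms of the ring itself: N4, C3, C2, C5, C8 and C7. The starting molecule is `C[C:3]1=[CH:2][CH2:5][CH2:8][CH2:7][NH:4]1`, a six-membered ring in which N4 bears a hydrogen, C3 bears a methyl group and is drawn with a double bond to C2, and three methylene groups, C5, C8 and C7, run from C2 round to N4. The products are `[H]/[N:4]=[C:3](\C)[CH:2]=[CH2:5]` and `[CH2:7]=[CH2:8]`.

What has to happen can be read from the drawings. C8-C5 breaks and C7-N4 breaks, and with these two cuts the C7 and C8 pair is set free. Within that pair C8-C7 rises to a double bond. In the four atoms that remain, C3-N4 rises to a double bond, C3-C2 drops to a single bond, and C2-C5 rises to a double bond. The reacting atoms form a ring of six atoms at the transition state.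

A drawing says which bonds change; it is silent on everything a sceptic wants next. Do the changes come in a single sweep, or is there a pause on the way? Where on the path does the energy reach its top? How high is that top? And what is left of the two breaking bonds when the changes are over?

Before any bond can be weighed, the yardstick must be named: the charges are IAO charges and the bond orders are of Wiberg's kind, in the IAO basis. On the matter of a pause, along the path the bonds change in one stage.

Energies need their convention too: the level is B3LYP-D3(BJ)/def2-SVP in the gas phase and the energies are given in electronic energy, unless something else is named; a barrier is counted from the minimum at the reactant end of the path.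

Now walk the path. The place to stop is the middle of the stretch, and the things to look at there are the two links that tie C7 and C8 to the rest of the ring. The calculation finds that 50% into the stretch of the path in which the bonds change, the electronic energy at B3LYP-D3(BJ)/def2-SVP in the gas phase stands at 58.7 kcal/mol above the minimum at the reactant end of the path; C8-C5 is 2.13 Å long (bond order 0.45), C7-N4 is 2.13 Å long (0.41).

Is this already the top? Computed along the same path, the transition state comes at 54% of the stretch of the path in which the bonds change. How do the two breaking bonds stand against each other there? In the optimised saddle point, at the transition state, C7-N4 and C8-C5 are about equally far along.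

Then the height. The climb comes out as a 59.0 kcal/mol barrier in electronic energy above the minimum at the reactant end of the path at B3LYP-D3(BJ)/def2-SVP in the gas phase. A sceptic asks what a second functional with a second basis makes of the same geometries, and that check returns a 63.4 kcal/mol barrier in electronic energy above the minimum at the reactant end of the path at ωB97M-V/def2-TZVP//B3LYP-D3(BJ)/def2-SVP in the gas phase.

One question remains, and it belongs to the product end. The things to look at are again the distances from C8 to C5 and from C7 to N4, what bond order survives across them, and where the energy stands. The path closes like this: 99% into the stretch of the path in which the bonds change, the electronic energy at B3LYP-D3(BJ)/def2-SVP in the gas phase stands at 48.5 kcal/mol above the minimum at the reactant end of the path; C8-C5 is 2.68 Å long (bond order 0.06), C7-N4 is 2.58 Å long (0.07).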